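`[Pd+:2](<-[P:6](c1ccccc1)(c1ccccc1)c1ccccc1)(<-[OH:1][B-:3]([c:4]1sccc1)(O)O)[c:5]1c(C(C)(C)C)ncc(C(Nc2ccc(F)cc2)=O)n1`

Two aryl groups matter here: the pyrazine ring sits on Pd2 through C5, and the thienyl ring sits on B3 through C4. The step, from start to end: `[Pd+:2](<-[P:6](c1ccccc1)(c1ccccc1)c1ccccc1)(<-[OH:1][B-:3]([c:4]1sccc1)(O)O)[c:5]1c(C(C)(C)C)ncc(C(Nc2ccc(F)cc2)=O)n1>>[Pd:2]([c:4]1sccc1)(<-[P:6](c1ccccc1)(c1ccccc1)c1ccccc1)(<-[OH:1][B:3](O)O)[c:5]1nc(cnc1C(C)(C)C)C(Nc1ccc(F)cc1)=O`. The drawing shows a transmetalation from boron to palladium. Pd2 also carries P6 and O1, and O1 is one of the three hydroxy groups on B3. P6 belongs to triphenylphosphine. Pd2-C4 forms and C4-B3 breaks. C4 already touches Pd2 at the start, though the drawing shows no bond between the two. This is a single step of the cycle, from a complex treated as formed. The pyrazine ring also holds a tert-butyl group beside C5 and an amide carrying a fluorophenyl group. The origin of the energies and coordinates is the neural network potential OrbMol v2.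

The forecaster read palladium as a cationic square-planar centre, with the strongly donating aryl opposite O1, which weakened that link but left the boronate well placed. The site opposite P6 looked open, and with C4 leaning into it, the ring of Pd2, O1, B3 and C4 seemed preorganized and in need of little reorganization. The electron-rich thienyl group on an anionic boron made C4-B3 a good nucleophile toward the cationic metal, while the amide-bearing pyrazine kept palladium electrophilic. The tert-butyl group beside C5 pushed that ring out of the plane, but the forecaster judged it no serious block to C4, despite some crowding from the neighbouring phosphine and aryl. The forecaster therefore put the barrier low, mostly the cost of stretching C4-B3 and tilting the thienyl ring from pi contact to a sigma bond, with a saddle early to central. A strong palladium-carbon bond, a neutral planar boric acid still weakly held through O1, and relieved charge separation made the step clearly downhill in that view, despite a weaker oxygen donor bond.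

The potential approximates ωB97M-V/def2-TZVPD. Now for what it gave. Barriers count from the first minimum, in gas-phase electronic energy. The path makes a climb of 9.2 kcal/mol to the saddle point. The path was traced from one starting conformer. On the barrier the forecaster gave 9.0 kcal/mol, which is 0.2 kcal/mol too low. The second minimum then faces a barrier of 13.4 kcal/mol for the way back. Counted from the start, the final form is 4.2 kcal/mol lower. The guess of -14.0 kcal/mol for end minus start came out 9.8 kcal/mol too low.

On to the geometry. At the saddle point the four atoms on Pd2 pair off, C4 across from P6 and O1 across from C5. Pd2-C4 passes from 2.37 Å through 2.15 Å at the saddle point to 2.05 Å. For the forming bond at the transition state the forecast stood at 2.25 Å, 0.10 Å too long. C4-B3 goes from 1.66 Å in the first minimum to 2.01 Å at the saddle. The guess for the breaking bond at the saddle point, 1.85 Å, turned out 0.16 Å too short. The angle Pd2-C4-B3 runs from 85° in the first minimum to 79° at the saddle point. B3-O1 goes from 1.54 Å through 1.47 Å at the saddle to 1.40 Å, and Pd2-O1 passes from 2.12 Å in the first minimum to 2.15 Å at the transition state. The sum of the three oxygen-boron-oxygen angles at B3 reads 343° at the transition state, against 331° in the first minimum and 360° in the second minimum. Pd2-P6 is 2.27 Å in the first minimum, 2.30 Å in the transition state and 2.35 Å in the second minimum.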